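`c1ccc(O[C:7](=[CH2:3])/[CH:5]=[CH:6]\[CH3:1])cc1`

Notes to self on this one. The phenoxy group sits on C7, and C7 also carries the methylene end C3 through a double bond. Next along the chain come C5 and C6, joined by a second double bond, and C6 holds C1, a methyl carbon with H1 among its three hydrogens. As drawn: `c1ccc(O[C:7](=[CH2:3])/[CH:5]=[CH:6]\[CH3:1])cc1>>c1ccc(O/[C:7]([CH3:3])=[CH:5]/[CH:6]=[CH2:1])cc1`.

Walk the labels on the left side: C3, C7, C5, C6, C1, five carbons in a row, with double, single, double and single links along the way. The oxygen hangs on C7, the second carbon counted from C3. C7 and C1 are drawn cis across the double bond between C5 and C6.

Now the right side. The former H1 stands on C3, which has become a methyl carbon on C7, and C1 has become a methylene end. The phenoxy group stays on C7, and the phenyl ring, six carbons, stays as it is. The same five chain carbons stand in the same sequence, and no carbon-carbon link is made or cut. One hydrogen changes its place, from one end of the chain to the other, and the double bonds shift along the chain with it. In the product the oxygen and C6 are drawn trans across the double bond between C5 and C7.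

Bond by bond: H1-C3 forms and H1-C1 breaks. C1-C6 rises to a double bond and C5-C7 rises to a double bond. C6-C5 drops to a single bond and C7-C3 drops to a single bond. Six bonds to keep track of, all in the same step.

How high is the saddle point for taking H1 from C1 to C3?

No structure was relaxed in a solvent: each number there rests on single points at the gas-phase geometries and is set against the gas phase; energies are electronic, at B3LYP-D3(BJ)/def2-SVP, the barrier counted from the minimum at the reactant end of the path; 0.5 kcal/mol or less counts as about the same. The calculation gives this hydrogen shift a barrier of 33.2 kcal/mol in the gas phase. For acetonitrile, the conductor-like model raises the barrier by 0.3 kcal/mol; SMD raises it by 0.2 kcal/mol: both count as about the same as in the gas phase. For toluene, the conductor-like model raises the barrier by 0.1 kcal/mol; SMD leaves it unchanged to the tenth of a kcal/mol: both count as about the same as in the gas phase. Acetonitrile and toluene leave the barrier about where the other does, 0.2 kcal/mol apart, both in the conductor-like model. The charges are IAO charges. The named atoms are the five chain carbons C1, C6, C5, C7 and C3 and the hydrogen H1; at them H1-C1 breaks, H1-C3 forms, C1-C6 rises to a double bond, C5-C7 rises to a double bond, C6-C5 drops to a single bond and C7-C3 drops to a single bond. Signs aside, the named atoms bear about as much charge at the transition state as at the reactant end of the path. In every 100 steps computed alike whose named atoms bear about as much charge, signs aside, at the transition state, acetonitrile in the conductor-like model lowers the barrier in 54, raises it in 13 and leaves it about the same in 33: this step belongs to the 33 with about the same barrier; in SMD acetonitrile leaves this step's barrier about the same.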